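`Cc1ccc(/[C:6](=[N:8]\C)[N:2]=[N+:7]=[N-:1])cc1`

Start with what has to be made and broken: N8-N1 is the one new bond here, and no bond on the drawing has to be broken outright. That new bond joins N8 to N1, the end atom of the azide. Around it the bonding shifts: C6-N2, a single bond in the starting material, gains double-bond character, and N8-C6, the double bond of the starting material, drops to a single bond. The whole change reads `Cc1ccc(/[C:6](=[N:8]\C)[N:2]=[N+:7]=[N-:1])cc1>>Cc1ccc(-[c:6]2[n:8](C)[n:1][n:7][n:2]2)cc1`.

The starting material is `C/N=C(/N=[N+]=[N-])c1ccc(C)cc1`, and with labels on the atoms that take part it is `Cc1ccc(/[C:6](=[N:8]\C)[N:2]=[N+:7]=[N-:1])cc1`. Read it from C6, a carbon with no hydrogen on it and three neighbours. One neighbour is a benzene ring with a methyl group para to C6. Another is N2, the attached end of the azide, a chain of three nitrogens running N2, N7, N1. N7 in the middle carries the formal plus charge and N1 at the end carries the formal minus charge. The third neighbour is N8, which bears a methyl group. Follow the atoms from N8 through C6, N2 and N7 to N1: tying the two ends closes a ring.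

The product is `Cc1ccc(-c2nnnn2C)cc1`, a tetrazole, labelled `Cc1ccc(-[c:6]2[n:8](C)[n:1][n:7][n:2]2)cc1`. Its ring holds five atoms, four nitrogens and one carbon. Going round it, the order is C6, N8, N1, N7, N2 and back to C6. The methyl group stays on N8, now a ring atom between C6 and N1. The benzene ring with its methyl group stays on C6, the one ring carbon. N1, N7 and N2 carry no groups at all. The formal charges of the azide are gone from the drawing, and no atom has been added or lost: one molecule goes in and one isomer comes out.

For this reaction's class there is a card, counted over 34 reactions that we computed ourselves; as drawn, each is an azide-tetrazole ring closure, and each has a path that joins its two ends; all of them start from an N-methylimidoyl azide. At ωB97M-V/def2-TZVP//B3LYP-D3(BJ)/def2-SVP in the gas phase, all energies are electronic; a barrier counts from the minimum at the reactant end of the path. From 13.6 kcal/mol to 14.0 kcal/mol run the middle eight tenths of the card's barriers; the median of all is 13.8 kcal/mol. As an estimate for a member left out, the median of the others has a mean absolute error of 0.2 kcal/mol; for 100% of the members it lies within two kcal/mol. The card's estimate for this reaction, made without it, comes to 13.8 kcal/mol. The calculation gives a barrier of 13.7 kcal/mol. That lies at the lower edge of the span of the card's middle eight tenths. The estimate came out 0.1 kcal/mol too high, a miss about as large as the card's mean error of 0.2 kcal/mol. At the saddle point, N8-N1 measures 2.18 Å to 2.20 Å in eight of ten of the card's reactions, 2.19 Å by the card's estimate and 2.20 Å in the calculation. The saddle point is early, judged by how far the bond changes have come.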